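`C[S@:7]([CH2:8][CH3:4])=[N:9]C(=O)OC(F)F`

S7 carries a methyl group and an ethyl group, attached through its methylene carbon C8, and it is double-bonded to N9. The methyl end of that ethyl group is C4, with H4 among its three hydrogens. N9 carries a carbonyl group, and the carbonyl carbon bears a second oxygen that holds a difluoromethyl group. S7 is a stereocentre as drawn, with a defined configuration in the reactant `CC[S@@](C)=NC(=O)OC(F)F`. The whole reaction as drawn is `C[S@:7]([CH2:8][CH3:4])=[N:9]C(=O)OC(F)F>>[CH2:4]=[CH2:8].C[S:7][NH:9]C(=O)OC(F)F`.

As drawn, from left to right, this step is a syn elimination of a sulfilimine over five centres, the nitrogen taking the beta hydrogen, giving an alkene and a sulfenamide.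

One molecule goes in and two come out. Three drawn bonds are involved: H4-C4 breaks, C8-S7 breaks, and H4-N9 forms. C4 and C8 leave as ethylene, `[CH2:4]=[CH2:8]`, and C4-C8 rises to a double bond. The other product is `C[S:7][NH:9]C(=O)OC(F)F`. In it, S7 has lost its ethyl group and bears the methyl group and a single bond to N9, while N9 has gained H4 and bears it beside the carbonyl group. S7 is no longer a stereocentre.

On geometries from B3LYP-D3(BJ)/def2-SVP throughout: electronic energies in the gas phase, with barriers from the reactant at its lowest located minimum. This step's barrier reads 32.5 kcal/mol at M06-2X/def2-TZVP and 33.8 kcal/mol at ωB97M-V/def2-TZVP, a move by +1.3 kcal/mol. Its class, 95 steps computed alike, has a median of +1.2 kcal/mol for that change, with eight of ten from +0.8 kcal/mol to +1.6 kcal/mol: this step lies inside that span. For a next step computed alike, put the ωB97M-V/def2-TZVP barrier at the M06-2X/def2-TZVP barrier plus the class's median, allowance 0.4 kcal/mol: it held in eight of ten or more of these steps. Left as they are, this step's two barriers are 1.3 kcal/mol apart; the sum with the median, 33.7 kcal/mol, is 0.1 kcal/mol off, within the allowance. This step is itself among the 95 steps counted.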